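The case is this drawing: `c1(OC(c2occc2)=O)[c:4]([O-:5])ncc(c1)Cl.C=C[CH2:1][Br:8]>>Clc1cc(OC(c2ccco2)=O)[c:4]([O:5][CH2:1]C=C)nc1.[Br-:8]`. The forecaster pictured one concerted motion, with O5 coming in from the back of C1 and bromide leaving. What happens here is a substitution of halide by an aryloxide. The substrate is built on a six-membered ring with one ring nitrogen, a chlorine and a furan carboxylate ester group. Its carbon C4 bears O5, which carries the formal negative charge, and C4 stands next to the ring nitrogen. In the allyl bromide, C1 bears Br8 and stands next to the vinyl group. As drawn, O5-C1 forms and C1-Br8 breaks, and the product keeps both the ester group and the chlorine.

The forecaster reasoned that the charge on O5 should spread into the ring nitrogen. It reasoned that the chlorine and the neighbouring ester group should withdraw further density. The forecaster concluded that O5 should be a weaker nucleophile than plain phenoxide, and it thought that this weakness should raise the barrier. Against this, the forecaster argued that the vinyl system should overlap with the bonds changing at C1. It expected this allylic help to lower the barrier, and it judged bromide a good leaving group. The forecaster judged that the barrier should come from the balance of these opposing effects. The forecaster reasoned, mistakenly, that a weak nucleophile should leave the forming carbon-oxygen bond long at the transition state, whereas a weaker nucleophile tends to give a later transition state with a shorter forming bond. It expected the carbon-bromine bond to be clearly stretched beyond its normal length.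

A neural network potential named OrbMol v2 supplied both geometries and energies. Throughout, the scale is gas-phase free energy (low modes treated after Grimme, 1 atm and 298 K), from the partners' complex, except where stated. For the step as drawn, the computation shows a 14.0 kcal/mol barrier. The blind guess of 13.0 kcal/mol for the barrier lies 1.0 kcal/mol under the calculated value. The barrier rests on a single starting conformer.

Turning to the bonds, GFN2-xTB gave both the charges and the Wiberg bond orders. Around C1 the computed structure has O5-C1-Br8 at 166° in the transition structure. Between the two reactants, the substrate has given up charge at the saddle point, and the allyl bromide has taken up charge at the saddle point. The ring bond to the oxygen appears with C4-O5 with a bond order of 1.40 in the transition structure.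

The leaving bond comes next, with C1-Br8 with a bond order of 0.49. The reactant has C1-Br8 at 1.98 Å in the path's first minimum, and the saddle point has a C1-Br8 distance of 2.49 Å in the transition structure. The guess of 2.42 Å for C1-Br8 is 0.07 Å shorter than the calculated value.

The forming bond carries O5-C1 with a bond order of 0.27. The product has O5-C1 at 1.44 Å at the end of the path, and the saddle point has O5-C1 of length 2.06 Å at the saddle point. The guess of 2.02 Å for O5-C1 is 0.04 Å shorter than the calculated value. The potential stands in for ωB97M-V in def2-TZVPD.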